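The question: what barrier does each level of theory give for the step `COc1ccc([S@@:7](=O)[O:6][CH2:8][C:3]#[C:9]C)cc1>>COc1ccc([S:7](=O)([C:9](C)=[C:3]=[CH2:8])=[O:6])cc1`, with the structures taken from one optimisation?

At the saddle point the reacting atoms form a ring of five atoms: S7, O6, C8, C3 and C9. In the reactant, S7 is bonded to O6, O6 to the methylene carbon C8, and C8 to C3, and C3 is triple-bonded to C9, which bears the methyl group. The aryl ring with its methoxy group is attached to S7 on both sides of the arrow. C9-S7 forms, and in the same step C8-O6 breaks. C3-C8 rises to a double bond, and O6-S7 rises to a double bond. C9-C3 is drawn triple in the reactant and double in the product.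

The step drawn here, read from left to right, is a [2,3] rearrangement of a propargyl sulfinate to an allenyl sulfone.

The saddle point and the minima on both sides were optimised at B3LYP-D3(BJ)/def2-SVP, and every other level is a single point on those geometries. How high is the barrier at each level? What reaction energy does each level give? By how much does each single-point barrier differ from the barrier at the level of the optimisation?

The setting, unless another is named: electronic energy, B3LYP-D3(BJ)/def2-SVP, the gas phase, with a barrier measured from the reactant at its lowest located minimum. For the saddle point as optimised, the calculation gives a 32.8 kcal/mol barrier above the reactant at its lowest located minimum, in electronic energy at B3LYP-D3(BJ)/def2-SVP in the gas phase. The first single point brings a 35.7 kcal/mol barrier above the reactant at its lowest located minimum, in electronic energy at M06-2X/6-311+G(d,p)//B3LYP-D3(BJ)/def2-SVP in the gas phase. The second yields a 22.0 kcal/mol barrier above the reactant at its lowest located minimum, in electronic energy at PBE0-D3(BJ)/def2-TZVP//B3LYP-D3(BJ)/def2-SVP in the gas phase. The third comes to a 27.6 kcal/mol barrier above the reactant at its lowest located minimum, in electronic energy at ωB97M-V/def2-TZVP//B3LYP-D3(BJ)/def2-SVP in the gas phase. The fourth stands at a 34.0 kcal/mol barrier above the reactant at its lowest located minimum, in electronic energy at ωB97X-D/def2-SVP//B3LYP-D3(BJ)/def2-SVP in the gas phase.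

Now the reaction energies. For the optimised minima themselves the calculation has a -1.0 kcal/mol reaction energy between the reactant and the product, each at its lowest located minimum, in electronic energy at B3LYP-D3(BJ)/def2-SVP in the gas phase. The first single point yields a 0.3 kcal/mol reaction energy between the reactant and the product, each at its lowest located minimum, in electronic energy at M06-2X/6-311+G(d,p)//B3LYP-D3(BJ)/def2-SVP in the gas phase, and the second a -17.1 kcal/mol reaction energy between the reactant and the product, each at its lowest located minimum, in electronic energy at PBE0-D3(BJ)/def2-TZVP//B3LYP-D3(BJ)/def2-SVP in the gas phase. The third has a -13.1 kcal/mol reaction energy between the reactant and the product, each at its lowest located minimum, in electronic energy at ωB97M-V/def2-TZVP//B3LYP-D3(BJ)/def2-SVP in the gas phase, and the fourth a -1.7 kcal/mol reaction energy between the reactant and the product, each at its lowest located minimum, in electronic energy at ωB97X-D/def2-SVP//B3LYP-D3(BJ)/def2-SVP in the gas phase.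

The shifts of the barrier come in the same order. For the first single point, in electronic energy in the gas phase, the change from B3LYP-D3(BJ)/def2-SVP to M06-2X/6-311+G(d,p)//B3LYP-D3(BJ)/def2-SVP raises the barrier, counted from the reactant at its lowest located minimum, by 2.9 kcal/mol. For the second, in electronic energy in the gas phase, the change from B3LYP-D3(BJ)/def2-SVP to PBE0-D3(BJ)/def2-TZVP//B3LYP-D3(BJ)/def2-SVP lowers the barrier, counted from the reactant at its lowest located minimum, by 10.8 kcal/mol. For the third, in electronic energy in the gas phase, the change from B3LYP-D3(BJ)/def2-SVP to ωB97M-V/def2-TZVP//B3LYP-D3(BJ)/def2-SVP lowers the barrier, counted from the reactant at its lowest located minimum, by 5.2 kcal/mol. For the fourth, in electronic energy in the gas phase, the change from B3LYP-D3(BJ)/def2-SVP to ωB97X-D/def2-SVP//B3LYP-D3(BJ)/def2-SVP raises the barrier, counted from the reactant at its lowest located minimum, by 1.2 kcal/mol.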